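The question: which bonds change in the two channels drawn from `CC(=O)CC(N)=O`, what do the two saddle points look like, and how high is each barrier?

The labelled reactant is `C[C:8](=[O:9])[CH2:5][C:2](N)=O`. C8 carries a methyl group and the doubly bonded O9, and C5 is the methylene group between C8 and C2. C2 carries its own doubly bonded oxygen and the amino group of the amide, which the other labelling, `C[C:8](C[C:2](=O)[NH2:7])=[O:9]`, marks as N7.

Channel 2 is `C[C:8](=[O:9])[CH2:5][C:2](N)=O>>C[C:8]([O:9][C:2](N)=O)=[CH2:5]`. In it C2-O9 forms, C5-C2 breaks, C5-C8 rises to a double bond and C8-O9 drops to a single bond. The reacting atoms C2, O9, C8 and C5 form a ring of four atoms at the transition state. In the product the group made up of C2 and its nitrogen is bonded to O9, and C5 is the methylene end of a double bond.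

Channel 1 is `C[C:8](C[C:2](=O)[NH2:7])=[O:9]>>C[C:8]1([NH2:7])C[C:2](=O)[O:9]1`. Here C8-N7 forms, C2-O9 forms, C2-N7 breaks and C8-O9 drops to a single bond. The reacting atoms C2, O9, C8 and N7 form a ring of four atoms at the transition state. The product holds a four-membered ring of C8, O9, C2 and the methylene carbon, with the amino group and the methyl group both on C8.

From the structures one would expect the nitrogen in channel 2 to go on feeding electrons into C2 at the saddle point. The forecaster reasoned that the product of channel 2 would be reasonably stable. The forecaster reasoned that channel 1 would withdraw the nitrogen lone pair from C2 just where C2 needed it. The forecaster argued that the high energy of the four-membered product would carry over into its transition state. The forecaster expected that channel 2 would have the lower barrier, and it guessed a size for the gap.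

Barriers are counted from the reactant as the data set optimised it on its own; unless something else is named they are given in electronic energy, in the gas phase, at B3LYP-D3/TZVP. The energies are the RGD1 data set's own, at B3LYP-D3/TZVP; the set assigned each saddle point to its reaction with a trained classifier and reports no path followed from any of them at a DFT level; bond orders and charges are ours, at B3LYP-D3(BJ)/def2-SVP on the data set's geometries. The blind forecast that channel 2 would have the lower barrier holds: the barrier in electronic energy at B3LYP-D3/TZVP in the gas phase (above the reactant as the data set optimised it on its own) on channel 2, 66.5 kcal/mol, is lower than that on channel 1, 71.7 kcal/mol. On the size of the gap between the channels, the blind forecast of 12.0 kcal/mol for the gap by which channel 2 would lie below the other, both barriers taken in electronic energy at B3LYP-D3/TZVP in the gas phase (above the reactant as the data set optimised it on its own), came out 6.8 kcal/mol too large.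

Side by side, the barrier in electronic energy at B3LYP-D3/TZVP in the gas phase (above the reactant as the data set optimised it on its own) of channel 2 lies 5.2 kcal/mol below that of channel 1. No winner is named among these channels: the data set holds further channels from this reactant that are not told here. Turning to the two products, the reaction energy in electronic energy at B3LYP-D3/TZVP in the gas phase (between the molecules of the two sides, each as the data set optimised it on its own) on channel 1, 16.9 kcal/mol, is higher than that on channel 2, 12.6 kcal/mol.

Now the saddle points themselves. The bond orders are of Wiberg's kind, in the IAO basis, at B3LYP-D3(BJ)/def2-SVP on the data set's geometries. For the two bonds at C2: C2-O9 has made 42% of its change in bond order at the transition state of channel 2, and C5-C2 has made 64% of its change in bond order. The two forming and breaking bonds have made 53% of their change in bond order on average.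

Around the ring of four atoms in the other channel, C8-N7 has made 80% of its change in bond order at the transition state of channel 1, C2-O9 has made 28% of its change in bond order, and C2-N7 has made 60% of its change in bond order. For the bonds at N7: at the transition state of channel 1, C2-O9 is less advanced than C8-N7, and C2-N7 is further along than C2-O9 at the transition state of channel 1. The three forming and breaking bonds have made 56% of their change in bond order on average at the transition state of channel 1.

As to where each saddle point lies between its two sides, the transition state is central in both channels. On the balance among the changing bonds, the synchronicity at the transition state of channel 1, 0.75, and that at the transition state of channel 2, 0.79, are about the same.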